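Take the two molecules as drawn and ask what sits on the atoms that react: `C[S:4]C1CC1.CC(C)[C:3](=[O:2])[O:6][OH:8]>>C[S@@:4](C1CC1)=[O:8].CC(C)[C:3]([OH:2])=[O:6]`. The step drawn here, read from left to right, is an oxidation of a sulfide or thiophene at sulfur by a peracid.

What does the sulfide bring? In `C[S:4]C1CC1`, S4 carries a methyl group and a cyclopropyl group, and it has no oxygen on it. That cyclopropyl ring is made of three carbons, and it is intact on both sides of the arrow.

And what does the peracid bring? In `CC(C)[C:3](=[O:2])[O:6][OH:8]`, C3 carries an isopropyl group, a double bond to O2 and a single bond to O6. O6 is joined to O8, and O8 bears H8, so the chain runs C3, O6, O8, H8. Neither molecule carries a formal charge.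

Now, which bonds change? Two bonds break: O8-O6, the link between the two peroxide oxygens, and O8-H8. Two bonds form: S4-O8 and H8-O2. So O8 and H8 each change partners, O8 from O6 to S4, and H8 from O8 to O2. At the carbon, O6-C3 rises to a double bond and C3-O2 drops to a single bond, so the two oxygens on C3 trade roles.

What is new on the right of the arrow? In the sulfoxide `C[S@:4](=[O:8])C1CC1`, S4 bears O8 through a bond drawn as double, beside its two carbon groups, and the sulfur is drawn with a defined configuration. The other product, `CC(C)[C:3](=[O:6])[OH:2]`, is a carboxylic acid, with O2 now the hydroxyl oxygen and O6 the carbonyl oxygen.

Barriers from the complex of the two partners, in electronic energy, in the gas phase, on geometries optimised at B3LYP-D3(BJ)/def2-SVP. From the separated molecules this step's barrier at B3LYP-D3(BJ)/def2-SVP reads 1.4 kcal/mol; they first bind to a complex 10.3 kcal/mol below them, and from that complex the barriers here are counted. The depth of the complex is no sharp number here: in a double-zeta basis close partners borrow each other's basis functions, and that lowers both the complex and the transition state by a few kcal/mol against the separated molecules. This step's barrier reads 11.7 kcal/mol at B3LYP-D3(BJ)/def2-SVP and 9.7 kcal/mol at B3LYP-D3(BJ)/def2-TZVP, a move by -2.0 kcal/mol. The 75 steps of its class computed alike show -3.3 kcal/mol in the median for that change, eight of ten between -4.7 kcal/mol and -2.0 kcal/mol: this step lies at the upper edge of that span. What to allow for on a next step of this class computed alike: 1.4 kcal/mol around the barrier at B3LYP-D3(BJ)/def2-SVP with the class's median added, as in eight of ten or more of these steps. For this step too the sum came within the allowance: 8.4 kcal/mol, 1.3 kcal/mol from its barrier at B3LYP-D3(BJ)/def2-TZVP; without the median added the miss is 2.0 kcal/mol; this step is one of the 75 steps counted.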